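How far along its path does the saddle point of this step lie, and where does that place the step among its like?

The ring in which the bonds change is the ring of five reacting atoms at the saddle point of `COC(=O)[C:4](C#N)=[N+:8]=[N-:5].C[C:2]#[C:7]CO>>COC(=O)[C@:4]1(C#N)[N:8]=[N:5][C:7](CO)=[C:2]1C`. The step drawn here, read from left to right, is a 1,3-dipolar cycloaddition of a diazo compound to an alkyne.

Three of the five atoms, C4, N8 and N5, belong to the diazo compound `COC(=O)[C:4](C#N)=[N+:8]=[N-:5]`. The other two, C2 and C7, belong to the alkyne `C[C:2]#[C:7]CO`. In the diazo compound, C4 is the carbon end of the diazo unit. It is double-bonded to N8, which carries the positive formal charge, and N8 is double-bonded in turn to the terminal N5, which carries the negative formal charge. C4 has three neighbours and no hydrogen: N8, the carbon of a methyl ester group and the carbon of a cyano group. In the alkyne, C2 and C7 are joined by the triple bond, and neither of them carries a hydrogen. C2 bears a methyl group. C7 bears a hydroxymethyl group, with its hydroxyl oxygen one carbon away from C7.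

Two bonds form between the partners. C4-C2 joins the diazo carbon to the alkyne carbon with the methyl group, and N5-C7 joins the terminal nitrogen to the alkyne carbon with the hydroxymethyl group. C4-N8 drops to a single bond. C2-C7 drops to a double bond. N8 and N5 are drawn with a double bond on both sides of the arrow, and their formal charges are gone in the product. No bond breaks as drawn.

The product `COC(=O)[C@:4]1(C#N)[N:8]=[N:5][C:7](CO)=[C:2]1C` is a five-membered ring, with its atoms in the order C4, N8, N5, C7, C2. C4 is now a ring carbon with four different neighbours, N8, C2, the ester carbon and the cyano carbon, and it is drawn as a stereocentre. The ester group and the cyano group both stay on C4. The methyl group stays on C2 and the hydroxymethyl group on C7, at the two ends of the ring double bond. C2 is bonded to C4 in the ring, and C7 is bonded to N5.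

At B3LYP-D3(BJ)/def2-SVP in the gas phase: electronic energies, counted from the complex of the two partners; a bond's progress is the share made of its change in Wiberg bond order between the path's two ends. 26.3 kcal/mol up to the saddle point, -29.5 kcal/mol from end to end of the path. The saddle point in numbers: C4-C2 2.34 Å (bond order 0.25) and N5-C7 2.12 Å (bond order 0.34). The 233 steps of its class, computed alike, have a median of 27% for how far the two forming bonds have come at the saddle point, and eight of ten lie between 23% and 30%; here it is 29% on the mean: this step lies at the upper edge of that span, within a point of its end. Of these steps the half with a reaction energy of -44.0 kcal/mol or under has its saddle points at a median of 25%, the other half at 28%: in this class the bonds have come less far at the saddle points of the more downhill steps; this step is of the less downhill half. Its class beside two others computed alike, in the order of their median reaction energies; each gives that median and the median of how far the bonds have come at the saddle points: this step's own class, 233 steps: -44.0 kcal/mol, 27%; 209 steps of the kind a four-electron ring opening of a 2H-oxete: -27.6 kcal/mol, 48%; 44 steps of the kind a loss of carbon dioxide from a 1,3,4-oxathiazol-2-one to a nitrile sulfide: +8.6 kcal/mol, 62%. In this step's class the bonds have come within 4 points of the class's median in eight of ten or more of the steps: so much to allow for on a next step of the class; less far the more downhill that next step is. For steps of this kind the more reliable ωB97M-V/def2-TZVP puts the reaction energy about 5 kcal/mol lower than B3LYP-D3(BJ)/def2-SVP does, which would make it about -34 kcal/mol for this step. At ωB97M-V/def2-TZVP the median reaction energy for this step's class would be about -49 kcal/mol in place of -44.0 kcal/mol. At ωB97M-V/def2-TZVP the median reaction energy for the loss of carbon dioxide from a 1,3,4-oxathiazol-2-one to a nitrile sulfide would be about +18 kcal/mol in place of +8.6 kcal/mol.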